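`C[C:8](CO)([CH:5]=[C:4]=[O:9])[NH2:3]`

C8 in `C[C:8](CO)([CH:5]=[C:4]=[O:9])[NH2:3]` is a quaternary carbon: it carries a methyl group, a hydroxymethyl group, the amino nitrogen N3 and C5. Next to it, C5 bears one hydrogen and a double bond to C4, and C4 bears a second double bond to O9, so C5, C4 and O9 make up a ketene. N3 keeps its two hydrogens on C8 and has no bond to C4 as drawn; the two atoms are linked through C8 and C5. The step leads from this molecule to `C/[C:8](CO)=[CH:5]\[C:4](=[O:9])[NH2:3]`. What is called its class here: steps of two public data sets, computed anew, whose bonds form, break and change in order between the same elements and in the same pattern as this one's. Neither molecule holds a ring as drawn. C4-N3 forms, joining the amino nitrogen to the central carbon of the ketene, and C8-N3 breaks, so N3 leaves the quaternary carbon and ends up at the far end of the three-carbon chain. C4-C5 drops to a single bond and C8-C5 rises to a double bond. O9 stays on C4 and is drawn with a double bond on both sides of the arrow. No hydrogen changes place, and the methyl and hydroxymethyl groups stay on C8. The product is a primary amide: C4 now bears O9, N3 and C5, and C8 is an alkene carbon, with its new double bond to C5. At the saddle point, four of the labelled atoms, N3, C4, C5 and C8, form a ring, and C4-O9 lies outside it. On geometries from B3LYP-D3(BJ)/def2-SVP throughout: electronic energies in the gas phase, with barriers from the minimum at the reactant end of the path. This step's barrier reads 41.4 kcal/mol at M06-2X/def2-TZVP and 39.3 kcal/mol at ωB97M-V/def2-TZVP, a move by -2.1 kcal/mol. The class's own record, 181 steps computed alike: a median move of -1.5 kcal/mol, eight of ten from -2.2 kcal/mol to -0.9 kcal/mol: this step lies inside that span. Add the class's median to a barrier at M06-2X/def2-TZVP: in eight of ten or more of these steps the sum lay within 0.7 kcal/mol of the barrier at ωB97M-V/def2-TZVP; on a next step of the class allow for as much. For this step the sum is 39.9 kcal/mol and the barrier at ωB97M-V/def2-TZVP 39.3 kcal/mol: 0.6 kcal/mol apart, within the allowance; with nothing added the two barriers lie 2.1 kcal/mol apart; this step is one of the 181 steps counted.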